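In `C/[N:7]=[C:6](C)/[CH:1]=[C:4](/C)[O:3][C:5](=O)C1CC1>>C[N:7](/[C:6](C)=[CH:1]\[C:4](C)=[O:3])[C:5](=O)C1CC1`, the atoms N7, C6 and C4 each carry a methyl group, C1 carries one hydrogen, and C5 carries the cyclopropyl group and a doubly bonded oxygen. The step drawn here, read from left to right, is a 1,5-shift of an acyl group from oxygen to nitrogen.

The reactant holds a chain of five atoms, running O3, C4, C1, C6, N7, with an acyl group on the oxygen end. O3 is the single-bonded oxygen of an ester group, bonded to C4 on one side and to the carbonyl carbon C5 on the other. C4 is joined to C1 by a double bond, and the ester is an enol ester. C1 is joined to C6 by a single bond. C6 is joined to N7 by a double bond, and N7 is an imine nitrogen whose one further substituent is its methyl group. In the reactant, C5 and N7 are connected through the chain alone.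

At C5, two bonds are exchanged: N7-C5 forms and O3-C5 breaks. The acyl group stays whole, with its carbonyl oxygen and its cyclopropyl group, and its partner changes from O3 to N7. Along the chain, C6-C1 rises to a double bond and C4-O3 rises to a double bond, while N7-C6 drops to a single bond and C1-C4 drops to a single bond.

In the product, N7 bears the methyl group, C6 and C5, and is an amide nitrogen. C4 bears its methyl group, C1 and O3, and is a ketone carbon. The new carbon-carbon double bond joins C6, with its methyl group, to C1, with its hydrogen. Reactant and product are isomers, each with a formal charge of zero on every atom.

B3LYP-D3(BJ)/def2-SVP for energies, geometries and harmonic frequencies alike, an ideal gas at 298.15 K and 1 atm; in this class one molecule passes through the saddle point, and barriers count from the reactant at its lowest located minimum. From electronic to Gibbs free energy a barrier adds three changes: zero-point energy, thermal enthalpy, and entropy times minus the temperature. The barrier goes from 5.8 kcal/mol in electronic energy to 7.3 kcal/mol in free energy: by +1.5 kcal/mol. By itself the entropy term is +2.2 kcal/mol: on one molecule's way to the saddle point, translation and nearly all rotation stay as they were. Four in five of 96 counted reactions of the class show a correction from +1.2 kcal/mol to +2.5 kcal/mol, median +2.0 kcal/mol; here it lies inside that range. What to try on a further reaction of the class: add 2.0 kcal/mol, allow a margin of 0.8 kcal/mol; at least four cases in five stayed inside that. Here: 7.8 kcal/mol by the sum, 7.3 kcal/mol by the calculation: 0.5 kcal/mol apart, inside the margin.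

How often such an estimate holds was counted on some computed cases of the class; for further cases it may hold less often.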